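`[Cu:5]<-1(<-[C:2]2N(c3c(C)cc(C)cc3C)C=CN2c2c(C)cc(cc2C)C)([B:3]2OCCO2)<-[C:1]2(c3c(nc[nH]c3=O)OC2(C)C)=[CH2:4]1`

The Cu5-C2 bond, the fused pyrimidinone and dihydrofuran rings, and the glycol ring on B3 are present on both sides of the step. The step is drawn as `[Cu:5]<-1(<-[C:2]2N(c3c(C)cc(C)cc3C)C=CN2c2c(C)cc(cc2C)C)([B:3]2OCCO2)<-[C:1]2(c3c(nc[nH]c3=O)OC2(C)C)=[CH2:4]1>>[Cu:5]([C@:1]1([CH2:4][B:3]2OCCO2)C(Oc2c1c([nH]cn2)=O)(C)C)<-[C:2]1N(C=CN1c1c(C)cc(cc1C)C)c1c(C)cc(cc1C)C`. In the starting complex Cu5 holds a dimesityl imidazolylidene carbene and a boryl group, and the same metal holds the alkene C1-C4 side-on, with C4 as its methylene end. What happens here is the shift of a boryl group from copper to the end carbon of a bound alkene. As drawn, C4-B3 forms, and Cu5-B3 and Cu5-C4 break. The direction of addition was set by the drawing and not chosen by the calculation, and the direction that puts Cu5 on C4 is not covered here. This is a single step of the cycle, from a complex taken as already formed. No other reactive group of the molecule was tried. The geometries and energies were obtained with the neural network potential OrbMol v2; OrbMol v2 aims to copy ωB97M-V/def2-TZVPD, and a small network taught at this level on similar steps corrected both geometries and energies. All three points were computed with paired spins, as a singlet.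

The forecaster had the structures, the type of step, the method and a remark on the start, and no number. The forecaster judged that the carbene, a strong and bulky donor, left the boryl group electron-rich and nucleophilic, while the empty orbital on B3, weakened by donation from the ring oxygens, could still accept density from C4. It reasoned that the small glycol ring added little crowding and that the electron-poor pyrimidinone polarised the alkene, letting C1 carry negative charge and take the copper while boron went to the unhindered methylene, and it took both features to favour a low barrier. Against this it weighed the quaternary carbon beside C1 and the tertiary copper-bound centre beside the mesityl groups, and it expected that crowding to raise the barrier a little and to cost some of the energy released. It counted no penalty for bringing the alkene to the metal, the start already being a bound complex, and it settled on a modest barrier. It reasoned that trading a copper-boron bond and a pi bond for a strong carbon-boron bond and a copper-carbon sigma bond, with relaxation to a near-linear metal centre, made the step strongly downhill, and it trimmed that estimate for the hindered tertiary alkyl. It expected an early to middling saddle, with boron still largely held by copper and the copper-boron bond stretched only modestly.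

On the calculated path, Cu5-B3 is 2.05 Å at the outset and 2.07 Å at the top, and the guess for Cu5-B3 at the transition state, 2.14 Å, turned out 0.07 Å too long. Cu5-C4 passes from 2.01 Å through 1.99 Å at the top to 2.85 Å. Cu5-C1 runs from 2.17 Å through 2.03 Å at the top to 1.96 Å. At the top C1-C4 is 1.48 Å; it is 1.39 Å at the outset and 1.54 Å at the finish. Cu5-C2 is 1.98 Å at the outset, 1.91 Å at the top and 1.91 Å at the finish. C4-B3 is 1.56 Å at the finish, and no length is given for C4-B3 at the saddle point, where the method is less certain. Values are gas-phase electronic energy, measured from the starting form. The step climbs over a barrier that comes to 8.1 kcal/mol. The path started from one starting conformer. On the barrier the forecaster gave 10.0 kcal/mol, which is 1.9 kcal/mol too high. The step ends 27.6 kcal/mol below its start, which leaves a barrier that comes to 35.7 kcal/mol for the way back. For the end minus the start the guess came to -23.0 kcal/mol, 4.6 kcal/mol too high. Zero-point energy is left out of the electronic energies.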